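A: Start with what the forecaster could see. It had the open-chain reactant `C/[CH:6]=[CH:2]/[CH2:4][CH2:7]/[CH:9]=[CH:5]/C=O`, the product `C[C@H:6]([CH:2]=[CH2:4])[C@H:5](C=O)[CH:9]=[CH2:7]`, the list of bonds that change, and the shape that was asked for: six reacting atoms in a ring, chair, with the formyl group s-trans to the reacting double bond beside it. It had no energy, no distance and no bond order from any calculation.

B: And the bond changes as drawn?

A: C6-C5 forms. C4-C7 breaks. C2-C4 and C7-C9 each rise to a double bond, while C6-C2 and C9-C5 each drop to a single bond. The methyl group stands on C6 and the formyl group on C5.

B: How did the forecaster get from there to its distances?

A: The forecaster reasoned that substituents on the two joining carbons should stabilise allyl-like character at those ends. It expected the new bond to be still long at the saddle point, and it expected the breaking bond to be stretched past a normal single bond.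

B: What about the barrier?

A: The forecaster thought that the formyl group should bring the barrier down relative to an unsubstituted diene. It reasoned that the product would give up the conjugation of the aldehyde and the two internal alkenes, so that the step should cost energy. That cost was expected to push the barrier back up. It also expected an entropic penalty from tying the chain into a cyclic arrangement.

B: Where along the path did it place the saddle point?

A: Weighing these effects, the forecaster expected the overall bond change to stand midway between reactant and product.

B: Then to the optimised geometry. What is the forming contact?

A: The saddle point has a C6-C5 distance of 2.20 Å at the transition state, on the way to a C6-C5 distance of 1.56 Å at the product end of the path. For that contact, the blind forecast of 2.30 Å for C6-C5 at the transition state came out 0.10 Å too long, which counts as a hit.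

B: Now the bond that opens.

A: It begins with a C4-C7 distance of 1.55 Å at the reactant end of the path, and the saddle point shows a C4-C7 distance of 2.32 Å at the transition state. The forecast of 2.05 Å for C4-C7 came out 0.27 Å too short.

B: Before we speak of bond orders, which kind do you mean?

A: Throughout, by bond order is meant the Wiberg bond order in the IAO basis, by charge the IAO charge, at B3LYP-D3(BJ)/def2-SVP. The two contacts across the ring carry a C6-C5 bond order of 0.39 at the transition state and a C4-C7 bond order of 0.31.

B: What of the four bonds along the sides of the ring?

A: On the side of the old single bond the calculation finds a C2-C4 bond order of 1.56 and a C7-C9 bond order of 1.57. The two former double bonds show a C6-C2 bond order of 1.37 and a C9-C5 bond order of 1.33.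

B: How far has each sigma bond come?

A: In terms of progress, C6-C5 stands at 42% of its change in bond order, and C4-C7 stands at 69% of its change in bond order. As a mean, the two forming and breaking bonds have made 55% of their change in bond order on average. Regarding the position of the saddle point, the blind forecast that the transition state would be central holds: this is a central transition state.

B: Does charge move on the joining carbons?

A: C6 goes from a charge of -0.12 e on C6 at the reactant end of the path to a charge of -0.07 e on C6 at the transition state. C5 has a charge of -0.19 e on C5 at the reactant end of the path and a charge of -0.19 e on C5 at the transition state.

B: Now energies. State the convention once.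

A: For all of them, the level is ωB97M-V/def2-TZVP//B3LYP-D3(BJ)/def2-SVP in the gas phase and the energies are given in free energy (harmonic, 1 atm), unless something else is named; a barrier is counted from the minimum at the reactant end of the path. Between the two ends the computed result is a 7.2 kcal/mol reaction energy in free energy (harmonic, 1 atm) between the minima at the two ends of the path at ωB97M-V/def2-TZVP//B3LYP-D3(BJ)/def2-SVP in the gas phase.

B: How high is the climb at the other levels?

A: The geometry level itself yields a barrier of 33.8 kcal/mol in free energy (harmonic, 1 atm) above the minimum at the reactant end of the path at B3LYP-D3(BJ)/def2-SVP in the gas phase. A second functional has a barrier of 36.6 kcal/mol in free energy (harmonic, 1 atm) above the minimum at the reactant end of the path at PBE0-D3(BJ)/def2-TZVP//B3LYP-D3(BJ)/def2-SVP in the gas phase.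

B: And the level that the forecaster was asked about?

A: There the calculation gives a barrier of 40.6 kcal/mol in free energy (harmonic, 1 atm) above the minimum at the reactant end of the path at ωB97M-V/def2-TZVP//B3LYP-D3(BJ)/def2-SVP in the gas phase. On this height, the blind forecast of 34.5 kcal/mol for the barrier in free energy (harmonic, 1 atm) above the minimum at the reactant end of the path at ωB97M-V/def2-TZVP//B3LYP-D3(BJ)/def2-SVP in the gas phase came out 6.1 kcal/mol too low.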